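`[CH2:5]=[CH:4][CH:9]=[CH2:1].CS(=O)(=O)[C:7](C)=[CH2:6]`

The single change: the group on C7 is methylsulfonyl in one reaction and formyl in the other. Both reactions have the diene `[CH2:5]=[CH:4][CH:9]=[CH2:1]`, a methyl on C7 and the methylene end C6. The partners are `[CH2:6]=[C:7](C)S(C)(=O)=O` for methylsulfonyl and `C=C(C)C=O` for formyl.

Where does that put the group relative to the reacting atoms? In both reactions C5-C6 and C1-C7 form, C4-C9 rises to a double bond, and C5-C4, C9-C1 and C6-C7 each drop to a single bond. C7 gains a bond to C1, so the varied group stands directly on an atom that gains a bond. Its neighbour C6 gains a bond too, and carries hydrogens alone.

Open questions. What does the swap do to the barrier? What happens at each new bond at the transition state, the one on C7 and the one on C6? How evenly do they form, and where does each step end?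

For the energies, the level is ωB97M-V/def2-TZVP//B3LYP-D3(BJ)/def2-SVP in the gas phase and the energies are given in electronic energy, unless something else is named; a barrier is counted from the separated molecules. The calculation finds that from the formyl member to the methylsulfonyl member the barrier in electronic energy above the separated molecules at ωB97M-V/def2-TZVP//B3LYP-D3(BJ)/def2-SVP in the gas phase goes down by 1.5 kcal/mol, from 19.7 kcal/mol to 18.2 kcal/mol.

Now the two transition states. In both members the reacting atoms form a ring of six atoms, and both are endo. A note for what comes next: the bond orders are of Wiberg's kind, in the IAO basis, at B3LYP-D3(BJ)/def2-SVP.

The varied group stands on C7. The bond to look at next is C1-C7. C1-C7 at the transition state of the formyl member, 2.64 Å, is longer than that bond at the transition state of the methylsulfonyl member, 2.38 Å. Then comes C5-C6, the new bond at the methylene end. C5-C6 at the transition state of the formyl member, 2.04 Å, is shorter than that bond at the transition state of the methylsulfonyl member, 2.19 Å.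

Now each member by itself, with its two new bonds side by side. For the formyl member, C1-C7 at the transition state of the formyl member, 2.64 Å, is longer than C5-C6, 2.04 Å, and at the transition state of the formyl member, C5-C6 is further along than C1-C7. For the methylsulfonyl member, C1-C7 at the transition state of the methylsulfonyl member, 2.38 Å, is longer than C5-C6, 2.19 Å.

How far have the two new bonds come on average? The mean share of their change in bond order that the two forming bonds have made at the transition state of the formyl member, 33%, and that at the transition state of the methylsulfonyl member, 34%, are about the same. The transition state is early in both members.

How evenly do the two change inside each transition state? The synchronicity at the transition state of the formyl member, 0.58, is smaller than that at the transition state of the methylsulfonyl member, 0.87.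

Both steps end in a six-membered ring with methyl and the varied group on C7 and C4-C9 as its double bond: `C[C@]1(S(C)(=O)=O)CC=CCC1` and `C[C@@]1(C=O)CC=CCC1`. In the calculation, the reaction energy in electronic energy between the separate, relaxed molecules of the two sides at ωB97M-V/def2-TZVP//B3LYP-D3(BJ)/def2-SVP in the gas phase for the formyl member, -43.1 kcal/mol, is higher than that for the methylsulfonyl member, -48.9 kcal/mol.

Beside the barriers above stands a second computed pair, where the barrier in electronic energy above the separated molecules at B3LYP-D3(BJ)/def2-SVP in the gas phase for the formyl member, 12.5 kcal/mol, is higher than that for the methylsulfonyl member, 9.8 kcal/mol.

Does the barrier go along with the C1-C7 distance at the transition state?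

In this pair the lower barrier in electronic energy above the separated molecules at ωB97M-V/def2-TZVP//B3LYP-D3(BJ)/def2-SVP in the gas phase goes with the shorter C1-C7 distance at the transition state.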